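How does a group bonded to the ring through nitrogen end up bonded through carbon, and how high is the climb on the way?

Good question, and we can take it slowly, starting from the molecule itself. At the reactant end of the path you have `[C-:7]#[N+:5][c:3]1cccc(-c2ccco2)c1`. A benzene ring carries two groups. One is a five-membered furan ring, whose oxygen stands next to the carbon that joins it to the benzene ring. The other sits on the ring carbon C3 and has two atoms: N5, bonded to C3 and carrying a formal positive charge, and C7, the outer atom, carrying a formal negative charge. N5 and C7 are joined by a triple bond. One ring carbon stands between C3 and the carbon that bears the furan ring.

Now set the two sides of the step next to each other: `c1coc(-c2ccc[c:3]([N+:5]#[C-:7])c2)c1>>c1coc(-c2ccc[c:3]([C:7]#[N:5])c2)c1`. As drawn, from left to right, this step is a rearrangement of an isocyanide to a nitrile. Compare the atoms on the two sides. On the right, C7 is bonded to C3, N5 is the outer atom, and neither carries a formal charge. The triple bond between N5 and C7 is drawn on both sides, and both rings are drawn alike on both sides. That leaves two bonds to follow: C3-C7 forms, and C3-N5 breaks.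

Some questions are open at this point. Do those two bonds change together, or one after the other? Where on the path does the transition state lie? How high is the climb?

We need two conventions for the walk along the path. For everything that comes, energies are given in electronic energy at B3LYP-D3(BJ)/def2-SVP in the gas phase, unless something else is named, and a barrier is counted from the minimum at the reactant end of the path. In the same way, charges are IAO charges and bond orders are Wiberg bond orders in the IAO basis.

There are two places to watch on the molecule: the gap between C3 and C7, and the bond from C3 to N5. 4% into the stretch of the path in which the bonds change, the electronic energy at B3LYP-D3(BJ)/def2-SVP in the gas phase stands at 20.0 kcal/mol above the minimum at the reactant end of the path; C3-C7 is 2.27 Å long (bond order 0.06), C3-N5 is 1.43 Å long (0.96).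

Keep those two places in view as we go on, and take up the question of order. C3-C7 is half changed at 54% of the stretch of the path in which the bonds change, and C3-N5 is half changed at 57% of that stretch.

Next, look for the top of the climb. The transition state lies at 63% of that stretch, and judged by how far the bond changes have come, the transition state is late. The climb to that point comes out as a barrier in electronic energy above the minimum at the reactant end of the path at B3LYP-D3(BJ)/def2-SVP in the gas phase that comes to 42.2 kcal/mol. Right beside it stands a barrier in electronic energy above the minimum at the reactant end of the path at ωB97M-V/def2-TZVP//B3LYP-D3(BJ)/def2-SVP in the gas phase that comes to 37.2 kcal/mol. Does the path pause anywhere on its way through these changes? The path runs in one stage.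

Now look past the top of the climb, at the same two places on the molecule. 76% into the stretch of the path in which the bonds change, the electronic energy at B3LYP-D3(BJ)/def2-SVP in the gas phase stands at 39.2 kcal/mol above the minimum at the reactant end of the path; C3-C7 is 1.57 Å long (bond order 0.83), C3-N5 is 1.96 Å long (0.25). The point at 76% of that stretch is not the path's end: its energy stands 58.4 kcal/mol above the minimum at the product end of the path. The step as a whole has a reaction energy in electronic energy between the minima at the two ends of the path at B3LYP-D3(BJ)/def2-SVP in the gas phase that comes to -19.2 kcal/mol.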